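Take `C[N:2]=[C:9]=[N:5]c1ccc([N+](=O)[O-])cc1.[O:7]=[CH:3][OH:1]>>C/[N:2]=[C:9](/[NH:5]c1ccc([N+](=O)[O-])cc1)[O:7][CH:3]=[O:1]` and name the bonds that have to be made and broken: N5-H1 and C9-O7 form, and O1-H1 breaks. As drawn, from left to right, this step is an addition of a carboxylic acid to a carbodiimide over a ring of six, giving the O-acylisourea.

What stands on the left? One molecule is the carbodiimide `C[N:2]=[C:9]=[N:5]c1ccc([N+](=O)[O-])cc1`. Its carbon C9 lies between N2 and N5, with a double bond to each nitrogen. N2 carries a methyl group. N5 carries a benzene ring, and that ring has a nitro group para to N5. The other molecule is formic acid, `[O:7]=[CH:3][OH:1]`. Its carbon, C3, bears one hydrogen, a double bond to O7 and a single bond to O1, and O1 holds H1.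

And on the right? You find one molecule, `C/[N:2]=[C:9](/[NH:5]c1ccc([N+](=O)[O-])cc1)[O:7][CH:3]=[O:1]`. Where has H1 gone? It passes from O1 to N5, and N5 now bears the former H1, the benzene ring and C9. N5-C9 drops to a single bond. Which oxygen ends up on C9? Read the labels and you see that it is O7, the oxygen that was double-bonded to C3 in the acid. O7-C3 drops to a single bond, C3-O1 rises to a double bond, and O7 now bridges C9 and C3. What sits at C9 in the product? You count three neighbours: N2 through a double bond, N5 and O7 each through a single bond. And at C3? You have a hydrogen, O1 through its double bond, and O7.

By reaction energy is meant the difference between the separate, relaxed molecules of the two sides; the energies are electronic, in the gas phase; the two levels differ in how the energy is computed, not in the structures: the geometries are those of B3LYP-D3(BJ)/def2-SVP. This step's reaction energy is -15.3 kcal/mol at M06-2X/def2-TZVP and -16.3 kcal/mol at ωB97M-V/def2-TZVP: a shift of -1.0 kcal/mol. Within the class, over 71 counted steps, the shift has its median at -1.1 kcal/mol; -1.4 kcal/mol to -0.8 kcal/mol holds eight of ten; this step, not one of those counted, lies inside that span. For a further step of this class, the estimate of the reaction energy at ωB97M-V/def2-TZVP is the value at M06-2X/def2-TZVP less 1.1 kcal/mol; 0.3 kcal/mol is the margin (how far that span reaches from its median); the margin tells how well the one level can stand in for the other in this class, not how accurate either is. This step by the rule: -15.3 kcal/mol less 1.1 kcal/mol comes to -16.4 kcal/mol; the calculation at ωB97M-V/def2-TZVP has -16.3 kcal/mol; the difference, 0.1 kcal/mol, is inside the margin; taken over unchanged, the value at M06-2X/def2-TZVP would lie 1.0 kcal/mol from the one at ωB97M-V/def2-TZVP.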